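Which bonds change in the step `C[C@H:1]1[CH:6]=[C:8](c2cccc([N+](=O)[O-])c2)[CH2:5][N:7]=[N:9]1>>C/[CH:1]=[CH:6]\[C:8](c1cccc([N+](=O)[O-])c1)=[CH2:5].[N:7]#[N:9]`, and how high is its barrier?

The reactant is a six-membered ring of four carbons and two adjacent nitrogens, and it holds one carbon-carbon double bond and one nitrogen-nitrogen double bond. C1 carries a methyl group and a hydrogen, is a stereocentre, and has N9 and C6 as its ring neighbours. C6 carries a hydrogen and is joined to C8 by the carbon-carbon double bond of the ring. C8 carries the aryl group, a phenyl ring with a nitro group meta to the point of attachment, and its other ring neighbour is C5. C5 is a methylene carbon joined to C8 and to N7. N7 and N9 carry no substituents, so the azo unit is flanked by C5 on one side and by C1 on the other. The nitro group stands on the aryl ring, and that ring is the same on both sides of the arrow.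

The product side holds the open-chain diene `[CH2:5]=[C:8](/[CH:6]=[CH:1]\C)c1cccc([N+](=O)[O-])c1` and dinitrogen `[N:7]#[N:9]`, so the ring has opened and the two nitrogens have left as one molecule. Two bonds break: C1-N9 and C5-N7. N7 and N9 are then bonded only to each other, and N7-N9 rises to a triple bond. On the carbon side, C1-C6 rises to a double bond and C8-C5 rises to a double bond, in the same step in which C6-C8 drops to a single bond. C1 ends as an alkene carbon bearing the methyl group, and the drawn product places that methyl group and C8 on the same side of C1-C6. C5 ends as the terminal methylene of the diene, and C8 keeps the aryl group. One molecule goes in and two come out, with no outside reagent. What remains to be answered is the height of the barrier.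

Each number in a solvent rests on single points at the gas-phase geometries, in electronic energy at B3LYP-D3(BJ)/def2-SVP, and is set against the gas phase; the barrier is counted from the minimum at the reactant end of the path; up to 0.5 kcal/mol counts as about the same. For this loss of dinitrogen the calculation gives a barrier of 12.5 kcal/mol in the gas phase. C1 and C5 are the two carbons that part from the nitrogens. With the conductor-like model, acetonitrile raises the barrier by 2.3 kcal/mol; toluene raises it by 1.2 kcal/mol. With SMD, acetonitrile raises the barrier by 3.0 kcal/mol; toluene raises it by 1.5 kcal/mol. Between the conductor-like model and SMD the barrier differs most for acetonitrile: by 0.7 kcal/mol, SMD's being the higher. Charges are IAO charges. The labelled atoms are the ring carbons C1, C6, C8 and C5 and the ring nitrogens N7 and N9: at them C1-N9 and C5-N7 break, C1-C6 and C8-C5 rise to double bonds, C6-C8 drops to a single bond, and N7-N9 rises to a triple bond. At the transition state the labelled atoms bear about as much charge, signs aside, as at the reactant end of the path. Of every 100 steps computed alike whose labelled atoms bear about as much charge, signs aside, at the transition state, acetonitrile in the conductor-like model lowers the barrier in 46, leaves it about the same in 36 and raises it in 18: this step is one of the 18 with the higher barrier; in SMD acetonitrile raises this step's barrier.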